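How far can the median of a class stand in for one of its members? Before that can be asked of a number, the member itself has to be read.

The reactant is `C=[C:5]1C[CH:6]1[NH:3][C:7](C)=O`, the product `[H]/[N:3]=[CH:6]/C[C:5](=C)[C:7](C)=O`. In the reactant a three-membered carbon ring holds C5 and C6. C5 carries a methylene group outside the ring, and C6 carries the nitrogen N3 of an acetamide, whose carbonyl carbon is C7. In the product the small ring is gone and the chain is open. What has to happen to the bonds? C5-C6 breaks, and the ring opens with it. C7-N3 breaks, and the acetyl group leaves the nitrogen. C7-C5 forms, and the acetyl group now sits on the carbon that bears the methylene group. C6-N3, drawn single in the reactant, rises to a double bond, leaving an imine at the chain's end. The reacting atoms C5, C6, N3 and C7 form a ring of four atoms at the transition state.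

What must be fixed before an energy means anything? For what comes next, the level is ωB97M-V/def2-TZVP//B3LYP-D3(BJ)/def2-SVP in the gas phase and the energies are given in electronic energy, unless something else is named; a barrier is counted from the minimum at the reactant end of the path. How high is the climb for this acetyl shift? The saddle point found for it stands at a barrier of 68.0 kcal/mol in electronic energy above the minimum at the reactant end of the path at ωB97M-V/def2-TZVP//B3LYP-D3(BJ)/def2-SVP in the gas phase. And where does the path end? The open-chain imine comes out with a reaction energy of -8.8 kcal/mol in electronic energy between the minima at the two ends of the path at ωB97M-V/def2-TZVP//B3LYP-D3(BJ)/def2-SVP in the gas phase. As for the place of the saddle point on the path, the transition state is central.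

Now the class. What makes it one class, and over which reactions is it counted? The members of the class share this much: C7-C5 forms, C5-C6 and C7-N3 break, and C6-N3 changes its bond order, from one reactant molecule, in the RGD1 data set, computed anew at B3LYP-D3(BJ)/def2-SVP. Nothing else is shared by rule. The numbers of the class are counted over 31 of the reactions of this class from the RGD1 data set that we have computed anew, each with a path of our own that joins its two ends. The anchor is a median barrier of the class of 84.1 kcal/mol in electronic energy above the minimum at the reactant end of the path. Beside it stands a median reaction energy of the class of 18.3 kcal/mol in electronic energy.

What does the card say of this reaction when this reaction is kept out of the count? Here the class card's estimate of 84.9 kcal/mol for the barrier in electronic energy above the minimum at the reactant end of the path at ωB97M-V/def2-TZVP//B3LYP-D3(BJ)/def2-SVP in the gas phase, made without this reaction, came out 16.9 kcal/mol too high. How good is such an estimate over the counted reactions? The test gives a mean absolute error of 12.4 kcal/mol for the card's own estimate of the barrier in electronic energy (the median of the other members), each member left out in turn, and for 10% of the members the left-out estimate lies within two kcal/mol of the calculated barrier.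

Do the lengths at the saddle point travel from class to member as the energy does? For the bond from the acetyl carbon to nitrogen the spread runs from a 10th-percentile C7-N3 length of 1.50 Å at the transition states of the class to a 90th-percentile C7-N3 length of 1.89 Å, and for the new bond there is a 10th-percentile C7-C5 length of 1.68 Å. This reaction's own optimised saddle point has 1.87 Å for C7-C5 and 1.72 Å for C5-C6 and 1.60 Å for C7-N3 at the transition state. For the new bond, the class card's estimate of 1.97 Å for C7-C5 at the transition state, made without this reaction, came out 0.10 Å too long. For the ring bond, the class card's estimate of 2.12 Å for C5-C6 at the transition state, made without this reaction, came out 0.40 Å too long. For the bond to nitrogen, the class card's estimate of 1.59 Å for C7-N3 at the transition state, made without this reaction, came out 0.01 Å too short.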